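Two molecules are drawn: a linear diazo compound, a methylene carbon on two nitrogens, and an acrylate-type alkene whose substituted carbon bears an ethyl group and a methyl ester group.

`[CH2:8]=[N+:6]=[N-:1].CC[C:3](C(=O)OC)=[CH2:4]>>CC[C@:3]1(C(=O)OC)[CH2:8][N:6]=[N:1][CH2:4]1`

The product is a five-membered ring that holds a nitrogen-nitrogen double bond. Two bonds form, C8-C3 and N1-C4, and no bond breaks.

In the calculation the reactant end of the path is one complex in which the two partners lie side by side.

The Wiberg bond orders (IAO basis, at B3LYP-D3(BJ)/def2-SVP) of the bonds that change, each at the reactant end of the path, at the transition state and at the product end: C8-C3 0.00, 0.32, 0.95; N1-C4 0.00, 0.37, 1.00; C8-N6 1.48, 1.31, 1.00; C3-C4 1.87, 1.49, 0.97; N6-N1 2.34, 2.26, 1.96.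

Over the bonds that form or break (C8-C3 and N1-C4), and not over those that only change their order, the synchronicity at the transition state comes to 0.96; at 1 all of them would have gone through the same share of their change in bond order.

In e, and once more in the order reactant end of the path, transition state, product end, the labelled atoms bear these IAO charges, at B3LYP-D3(BJ)/def2-SVP: C8 -0.42, -0.27, -0.17; N6 0.23, 0.12, -0.11; N1 -0.16, -0.08, -0.10; C3 -0.03, -0.06, -0.04; C4 -0.25, -0.28, -0.18.

N6 is the central nitrogen of the diazo compound, drawn with a formal positive charge between the methylene carbon and the terminal nitrogen. The computed charges show that among the labelled atoms N6 has become more negative by 0.11 e on the way to the transition state, more than any other.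

C8 is the methylene carbon of the diazo compound, and in the product it is a ring methylene group next to the carbon that bears the ethyl group and the ester group. At this carbon, the largest shift toward positive charge among the labelled atoms on the way to the transition state is C8's: 0.15 e.

By the transition state about half of the shift in charge on the labelled atoms has taken place.

The Wiberg orders of an atom's own changing bonds, summed at the reactant end of the path, then at the transition state, then at the product end: N6 (C8-N6 and N6-N1): 3.82, 3.57, 2.96, with a value at the transition state that is neither its lowest nor its highest by as much as 0.10; C8 (C8-C3 and C8-N6): 1.48, 1.63, 1.95, with a value at the transition state that is neither its lowest nor its highest by as much as 0.10.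

For the joining of the diazo compound to the alkene carbons the calculation finds a 14.2 kcal/mol barrier in electronic energy above the separated molecules at ωB97M-V/def2-TZVP//B3LYP-D3(BJ)/def2-SVP in the gas phase.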